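The hydrogen member: `[CH:7]#[N+:5][S-:9].CC(=O)c1ccc([C:8]#[CH:2])cc1>>CC(=O)c1ccc(-[c:8]2[s:9][n:5][cH:7][cH:2]2)cc1`. The methyl member: `C[C:7]#[N+:5][S-:9].CC(=O)c1ccc([C:8]#[CH:2])cc1>>CC(=O)c1ccc(-[c:8]2[s:9][n:5][c:7](C)[cH:2]2)cc1`.

The two reactions shown share their class: either one, taken from left to right as drawn, is a 1,3-dipolar cycloaddition of a nitrile sulfide to an alkyne.

One group differs between the two: a hydrogen atom in the hydrogen member, a methyl group in the methyl member. The left-hand side of each member is two separate molecules. One is the nitrile sulfide: C7 is triple-bonded to N5, which carries the positive formal charge and is bonded to S9, which carries the negative one. The other is the alkyne: C8 and C2 share a triple bond, C2 bears a hydrogen atom, and C8 is attached to a benzene ring with an acetyl group in the para position. The right-hand side of each member is one neutral molecule containing a new five-membered ring of one sulfur, one nitrogen and three carbon atoms. The same changes apply to both members: C7-C2 forms and S9-C8 forms, closing the ring C8, S9, N5, C7, C2. C7-N5 and C2-C8, each drawn as a triple bond on the left, are ring bonds on the right. The changed group sits directly on C7, an atom whose bonds change. On the left, C7 is the nitrile sulfide carbon bonded to N5; on the right, it is the ring carbon between N5 and C2.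

The four numbers rest on the structures optimised at B3LYP-D3(BJ)/def2-SVP, on which the harmonic frequencies are computed at the same level; right-hand side less left-hand side, taken between the separate, relaxed molecules of the two sides: that is either member's reaction energy; neither the level nor the medium changes: each number is a reaction energy at B3LYP-D3(BJ)/def2-SVP in the gas phase; which member has the lower, that is the more negative, reaction energy is said only for differences above 1.0 kcal/mol; in the free energies the temperature is 298.15 K and each molecule is an ideal gas at 1 atm; where two molecules become one, the free motion of two is traded for vibration in one, and the entropy so lost puts the reaction energy in free energy above the electronic one.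

In electronic energy the hydrogen member shows a reaction energy of -84.8 kcal/mol, the methyl member one of -80.5 kcal/mol: the hydrogen member is lower in reaction energy by 4.3 kcal/mol.

Taken in free energy, the reaction energy is -67.9 kcal/mol in the hydrogen member's case and -63.9 kcal/mol in the methyl member's: a difference of 4.0 kcal/mol, and the hydrogen member lies lower.

The difference, the methyl member's reaction energy less the hydrogen member's, is what a formal exchange would cost or give: the methyl member's reaction forwards together with the hydrogen member's backwards.

Between electronic energy and free energy the shifts in reaction energy are +16.9 kcal/mol for the hydrogen member, +16.6 kcal/mol for the methyl member: the difference goes from +4.3 kcal/mol to +4.0 kcal/mol, a change of 0.3 kcal/mol.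

For this class the count runs over 434 pairs, which draw on 325 reactions: 0.4 kcal/mol is the median size of a difference's change, 17.2 kcal/mol that of a reaction energy's shift; in eight pairs out of ten the change is 0.9 kcal/mol or less; of 229 pairs with a lower member in electronic energy, that member is still the lower in free energy in 205, the other one in none, and the call is too close in 24; the pairs counted for the class include this pair.

On a further pair from this class, the difference in electronic energy serves as the estimate in free energy, to within 0.9 kcal/mol eight times out of ten; in 205 of the 229 ranked pairs the lower member stays the same; a difference changes by 0.4 kcal/mol in the median, a reaction energy on its own shifts by 17.2 kcal/mol: at least twice as much; the accuracy of the harmonic treatment is not what these counts test.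

The rule, applied to this pair, misses by 0.3 kcal/mol, within the 0.9 kcal/mol allowed; and the hydrogen member keeps the lower reaction energy from electronic energy to free energy.

How often such an estimate holds was counted on some computed cases of the class; for further cases it may hold less often.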